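What stands on the reacting atoms of this step, and which bonds change between them?

Here is the step as drawn: `Br[C:6]([CH:7]=[CH2:8])=[CH2:2].C[C:9](C1CC1)=[S:4]>>C[C@:9]1(C2CC2)[CH2:8][CH:7]=[C:6](Br)[CH2:2][S:4]1`. As drawn, from left to right, this step is a hetero-Diels-Alder reaction of a diene with a thiocarbonyl compound.

Start with the diene. It is a chain of four carbons, C2, C6, C7 and C8, with double bonds at C6-C2 and C8-C7. C2 and C8 are its two methylene ends, and each carries hydrogen alone. C6, an inner carbon, carries the bromine atom, and C7, the other inner carbon, carries one hydrogen. The bromine therefore stands right next to the methylene end C2, and C8 has C7 with its hydrogen as neighbour.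

The thiocarbonyl compound has its double bond between C9 and S4. C9 carries a methyl group and a cyclopropyl group.

The product side holds one molecule, a ring of six atoms: S4, C2, C6, C7, C8 and C9. Its one carbon-carbon double bond lies at C7-C6, with bromine on C6, and C9 is a stereocentre drawn in one configuration. Two bonds form: C8-C9 forms between a methylene end and the thiocarbonyl carbon, and C2-S4 forms between the other methylene end and sulfur. C7-C6 rises to a double bond. C6-C2 drops to a single bond, C8-C7 drops to a single bond, and C9-S4 drops to a single bond.

A reaction energy is the difference between the separate, relaxed molecules of the two sides; the two levels differ in how the energy is computed, not in the structures: the geometries are those of B3LYP-D3(BJ)/def2-SVP; the comparison is of electronic energies in the gas phase. This step's reaction energy reads -34.1 kcal/mol at B3LYP-D3(BJ)/def2-SVP and -36.7 kcal/mol at ωB97M-V/def2-TZVP: a shift of -2.6 kcal/mol. Within the class, over 160 counted steps, the shift has its median at -3.8 kcal/mol; -5.9 kcal/mol to -1.6 kcal/mol holds eight of ten; this step is not among those counted; it lies inside that span. With a further step of this class in hand, its reaction energy at B3LYP-D3(BJ)/def2-SVP less 3.8 kcal/mol stands for the one at ωB97M-V/def2-TZVP; 2.2 kcal/mol is the margin (how far that span reaches from its median); the margin is on the shift between the two levels alone, not on how accurate either level is; the margin, 2.2 kcal/mol, is more than half of the median's 3.8 kcal/mol: the rule tells which way the reaction energy shifts rather than by how much. For this step the rule yields -34.1 kcal/mol less 3.8 kcal/mol, that is -37.9 kcal/mol; at ωB97M-V/def2-TZVP the calculation gives -36.7 kcal/mol, a gap of 1.2 kcal/mol, inside the margin; the rule aside, 2.6 kcal/mol separates the value at B3LYP-D3(BJ)/def2-SVP from the value at ωB97M-V/def2-TZVP.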